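Which bonds have to change in the step `COc1ccccc1[C:4]1=[C:8](C)[CH2:3][C:6](=[O:2])[CH2:7]1>>COc1ccccc1[C:4]([C:8](C)=[CH2:3])=[CH2:7].[C-:6]#[O+:2]`, and what barrier does this step carry? The step drawn here, read from left to right, is a cheletropic loss of carbon monoxide from a cyclic ketone to a diene.

The bonds to be broken are C3-C6 and C7-C6, the two single bonds that tie the carbonyl carbon C6 to its ring neighbours. No two atoms that stand apart in the ketone become bonded. The ketone is a five-membered ring of C4, C8, C3, C6 and C7, with a carbon-carbon double bond, C8-C4, on the side opposite C6. C6 bears O2 and lies between the methylene carbons C3 and C7. C3 is attached to C8, and C7 to C4. C8 carries a methyl group. C4 carries a benzene ring with a methoxy group in the ortho position. Cutting C3-C6 and C7-C6 releases C6 and O2 as carbon monoxide, and C6-O2 rises from a double to a triple bond. The ring is gone, and an open chain of four carbons remains, running C3, C8, C4, C7. In this chain, C3-C8 rises to a double bond, C4-C7 rises to a double bond, and C8-C4 drops to a single bond. C3 and C7 are now the terminal methylene ends of the diene.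

In this class one molecule passes through the saddle point; its barriers here are measured from the reactant at its lowest located minimum, at B3LYP-D3(BJ)/def2-SVP, gas phase, on that level's own geometries and harmonic frequencies. No vibration is ever at rest; what all of them keep at absolute zero is the zero-point energy, and its change enters the barrier. -2.3 kcal/mol: that is the correction of this step, whose barrier is 56.2 kcal/mol in electronic energy and 53.9 kcal/mol with zero-point energy. 386 steps of the class are counted: their median correction is -2.5 kcal/mol, and four of five run from -2.8 kcal/mol to -2.3 kcal/mol; this step's correction lies at the upper end of that range. Taking 2.5 kcal/mol off the electronic barrier of each of these steps gave the one with zero-point energy to within 0.3 kcal/mol in at least four cases in five: the margin to keep. Tried on this step: 56.2 kcal/mol with 2.5 kcal/mol taken off comes to 53.7 kcal/mol; the calculation gives 53.9 kcal/mol: 0.2 kcal/mol off, inside the margin.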